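At the reactant end of the path no bond has yet started to change, and the whole step as drawn runs `COC[C:5]1=[CH:6][C@:1](C)([C:8](=O)OC)[CH:2]=[CH:3]1>>COC[C:5]1=[CH:3][CH:2]=[C:1](C)[C@H:6]1[C:8](=O)OC`. The reactant ring has five carbon atoms and two double bonds. One double bond is C6-C5 and the other is C3-C2, and the single bond C5-C3 links them. The remaining ring atom, C1, is saturated and stands between C6 and C2. It carries a methyl group and an ester group, the ester being attached through its carbon C8, so four carbons surround C1 and it is a stereocentre as drawn. C8 holds a carbonyl oxygen and a methoxy group. C6, C2 and C3 each carry one hydrogen. C5 carries a methoxymethyl group and is the ring neighbour of C6, the atom that receives the ester group.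

As drawn, from left to right, this step is a [1,5]-sigmatropic shift of an acyl group around a cyclopentadiene ring.

As drawn, one bond breaks and one forms. C8-C1 breaks, and C8-C6 forms, so the ester group passes from C1 to the adjacent ring atom C6. C8 is thus bonded to one ring carbon on each side of the step, and its carbonyl oxygen and methoxy group stay in place. The ring keeps all its atoms, and the methyl group stays on C1 while the methoxymethyl group stays on C5.

The double bonds of the ring change places in the same step. C6-C5 drops to a single bond. C3-C2 drops to a single bond. C1-C2 rises to a double bond. C5-C3 rises to a double bond.

The product, `COC[C:5]1=[CH:3][CH:2]=[C:1](C)[C@H:6]1[C:8](=O)OC`, therefore has a cyclopentadiene ring again, with its saturated position moved to C6. That atom carries one hydrogen and the ester group, and it stands between C1 and C5, the ring atoms that bear the methyl group and the methoxymethyl group. C1 is now a doubly bonded ring carbon with the methyl group as its one substituent, and C6 is the stereocentre as drawn. C2 and C3 still carry one hydrogen each.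

Energies are electronic, at B3LYP-D3(BJ)/def2-SVP in the gas phase, counted from the minimum at the reactant end of the path; how far a bond has come means the share made of its change in Wiberg bond order between the path's two ends. 27.2 kcal/mol up to the saddle point, -5.6 kcal/mol from end to end of the path. The saddle point has C8-C6 at 1.84 Å (bond order 0.46) and C8-C1 at 1.83 Å (bond order 0.48). On the mean the two forming and breaking bonds have come 48% of their way at the saddle point; the 184 steps of its class computed alike show a median of 49%, eight of ten between 48% and 52%: this step lies at the lower edge of that span, within a point of its end. Halved at the median of their reaction energies, -2.7 kcal/mol, these steps show a median of 49% at the saddle points of the half with the lower reaction energies and of 50% in the other half: within a point of each other: in this class the two halves do not part; this step is of the half with the lower reaction energies. Three classes, computed alike and ordered by their median reaction energies, each with that median and, behind it, the median of how far the bonds have come at its saddle points: 86 steps of the kind a gas-phase insertion of a singlet carbene into the O-H bond of a single alcohol molecule: -65.5 kcal/mol, 48%; 35 steps of the kind a haloboration of an alkyne, boron and the halogen adding to one side over four centres: -12.2 kcal/mol, 41%; this step's own class, 184 steps: -2.7 kcal/mol, 49%. Within 3 points of the median of this step's class: there lie eight of ten or more of its steps, and so much a next step of the class has to allow for.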